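The forecaster had the drawn structures, the list of bonds that change, the method and the medium, and nothing else: no energy, no optimised geometry, no charge. What can be read from the drawings is simple enough. To fix the names, partner A is `[H][H]`, which bears Ha and Hb, and partner B is `C#CN(C)N=[C:4]=[NH:8]`, which bears C4 and N8. In partner B the carbon C4 stands between two nitrogens, doubly bonded to each as drawn, and N8 is the terminal nitrogen that already bears one hydrogen. The other nitrogen is joined to an amine nitrogen that carries a methyl group and an ethynyl group. In the product `C#CN(C)/N=[CH:4]/[NH2:8]` both hydrogens of partner A have been delivered. C4-Hb forms, N8-Ha forms, Ha-Hb breaks, and N8-C4 drops to a single bond. The reacting atoms make up a ring of four atoms at the transition state.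

From this the forecaster reasoned that a four-centre addition of this kind would be orbitally unfavourable. It reasoned that the hydrogen molecule would have to be stretched and polarised a good deal before the new bonds could pay anything back, so that the barrier should be large. Some relief was expected from the cumulene itself. The forecaster pictured C4 as an electrophilic centre that would take Hb as something like a hydride, while the lone pair on N8 would take Ha as something like a proton. The forecaster thought that this polarised splitting should bring the barrier below that of a nonpolar double bond. The amino substituent was expected to push electron density toward C4 and also to stabilise the product, with a net effect that should change the answer only slightly. On geometry, the forecaster expected the bond to carbon to be still rather long at the saddle point, since carbon would be the poorer acceptor at the start. The forecaster expected the bond to nitrogen to be more advanced, since the lone pair would engage first. The old bond should be clearly lengthened, and the transition state was guessed to be central.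

Now to the computed result, starting with the geometry of the four-membered arrangement. The bond to carbon comes out with a C4-Hb distance of 1.53 Å at the transition state, against a C4-Hb distance of 1.10 Å at the product end of the path. On that distance, the blind forecast of 1.50 Å for C4-Hb at the transition state came out 0.03 Å too short, which counts as a hit. For the bond to nitrogen the optimised saddle point has an N8-Ha distance of 1.37 Å, and the finished bond shows an N8-Ha distance of 1.01 Å at the product end of the path. The blind forecast of 1.30 Å for N8-Ha at the transition state came out 0.07 Å too short, which counts as a hit. The hydrogen molecule itself starts with an Ha-Hb distance of 0.76 Å at the reactant end of the path and reaches an Ha-Hb distance of 1.06 Å at the transition state. The saddle point has a single imaginary frequency of 2155i cm-1, and within that motion Ha-Hb makes up 53% of the stretching of the three forming and breaking bonds in the imaginary mode.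

How far along is each bond? A word on definitions is needed here: by bond order is meant the Wiberg bond order in the IAO basis, by charge the IAO charge, at B3LYP-D3(BJ)/def2-SVP. On that measure, the bond order of C4-Hb at the transition state, 0.36, and that of N8-Ha, 0.38, are about the same. The bond being given up keeps a bond order of 0.35 for Ha-Hb at the transition state, and Ha-Hb has covered 65% of the way to its product bond order. Over all of them, the three forming and breaking bonds have made 48% of their change in bond order on average. As to where the saddle point lies along the way, the blind forecast that the transition state would be central holds: the saddle point is central.

That leaves the height of the climb. One convention applies: unless something else is named, an energy here is an electronic energy at ωB97M-V/def2-TZVP on geometries from B3LYP-D3(BJ)/def2-SVP in the gas phase, and a barrier is counted from the separated molecules. For this addition the calculation finds a 64.4 kcal/mol barrier in electronic energy above the separated molecules at ωB97M-V/def2-TZVP//B3LYP-D3(BJ)/def2-SVP in the gas phase. Against this number, the blind forecast of 58.0 kcal/mol for the barrier in electronic energy above the separated molecules at ωB97M-V/def2-TZVP//B3LYP-D3(BJ)/def2-SVP in the gas phase came out 6.4 kcal/mol too low.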